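`C[C:5]#[N+:6][CH2-:8].CS[C:4]#[CH:1]>>CS[C:4]1=[CH:1][C:5](C)=[N:6][CH2:8]1`

`C[C:5]#[N+:6][CH2-:8].CC(C)[C:4]#[CH:1]>>CC(C)[C:4]1=[CH:1][C:5](C)=[N:6][CH2:8]1`

One class holds both reactions shown: taken from left to right as drawn, either one is a 1,3-dipolar cycloaddition of a nitrile ylide to an alkyne.

The single change between the two structures: the methylthio member has a methylthio group on C4, the isopropyl member an isopropyl group. The left-hand side of each holds a nitrile ylide, with formal charges on N6 and C8, and a terminal alkyne, where C1 carries the hydrogen and C4 the varied group. The right-hand side of each is one neutral five-membered ring with one nitrogen in it. The right-hand side has two bonds that the left-hand side lacks: C5-C1 and C8-C4. No bond is gone outright: C1-C4 is triple on the left and double on the right, and the carbon-nitrogen triple bond of the ylide is a double bond in the ring. The varied group sits directly on C4 on both sides, an atom whose bonds change; on the right, C4 is the ring carbon joined to C8.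

Both reaction energies are defined alike: the difference between the separate, relaxed molecules of the two sides, with the left-hand side subtracted; the four numbers rest on the structures optimised in the gas phase; the level B3LYP-D3(BJ)/def2-SVP and electronic energy are common to the four reaction energies; two reaction energies within 1.0 kcal/mol of each other are too close to call; otherwise the more negative one is named as the lower.

In the gas phase the reaction energy of the methylthio member is -97.4 kcal/mol and that of the isopropyl member -93.2 kcal/mol: the methylthio member is lower in reaction energy by 4.2 kcal/mol.

In a conductor-like polarizable continuum model of toluene, -97.1 kcal/mol is computed as the reaction energy of the methylthio member, -92.8 kcal/mol as that of the isopropyl member: the methylthio member is lower in reaction energy by 4.3 kcal/mol.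

Run the isopropyl member's reaction forwards and the methylthio member's backwards, on paper: the energy of that exchange is the isopropyl member's reaction energy less the methylthio member's.

Putting the conductor-like model of toluene in place of the gas phase shifts the methylthio member's reaction energy by +0.3 kcal/mol and the isopropyl member's by +0.4 kcal/mol; the difference reads +4.2 kcal/mol in the gas phase and +4.3 kcal/mol in the conductor-like model of toluene and so changes by 0.1 kcal/mol.

The count for this class covers 330 pairs built from 305 reactions: the median shift of a reaction energy is 0.6 kcal/mol in size, the median change of a difference 0.2 kcal/mol; eight in ten differences change by 0.3 kcal/mol or less; ranking is possible in the gas phase for 193 pairs: in the conductor-like model of toluene the ranking comes out the same in 183, opposite in none, too close to call in 10; this pair was itself counted for the class.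

If a further pair from the class is to be judged, take the difference as it stands in the gas phase and use that value in the conductor-like model of toluene: eight pairs out of ten stay within 0.3 kcal/mol; in 183 of the 193 ranked pairs the lower member stays the same; for a single reaction energy the median shift is 0.6 kcal/mol: at least twice a difference's 0.2 kcal/mol; the 0.3 kcal/mol reflects how the differences scatter, not how accurate the continuum model is.

For this pair the rule is off by 0.1 kcal/mol, a miss within the 0.3 kcal/mol that covers eight pairs in ten; and the methylthio member keeps the lower reaction energy from the gas phase to the conductor-like model of toluene.

How often such an estimate holds was counted on some computed cases of the class; for further cases it may hold less often.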